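The reaction as drawn is `C[C:5]#[N+:1][O-:9].C[C:8](C)=[N:3]C(F)(F)F>>C[C:5]1=[N:1][O:9][C:8](C)(C)[N:3]1C(F)(F)F`. The step drawn here, read from left to right, is a 1,3-dipolar cycloaddition of a nitrile oxide to an imine.

Two bonds have to be made, C5-N3 and O9-C8, and the drawing shows none that has to be broken outright. The nitrile oxide `C[C:5]#[N+:1][O-:9]` is a chain of three atoms: C5 carries a methyl group and is triply bonded to N1, N1 bears a formal positive charge, and O9, singly bonded to N1, bears a formal negative charge. The imine `C[C:8](C)=[N:3]C(F)(F)F` has its double bond between C8 and N3; C8 carries two methyl groups and N3 carries a trifluoromethyl group. The new bond C5-N3 joins the carbon end of the chain to the imine nitrogen, and the new bond O9-C8 joins the oxygen end to the imine carbon. C5-N1 is a double bond in the product, and N3-C8 drops to a single bond. The product `C[C:5]1=[N:1][O:9][C:8](C)(C)[N:3]1C(F)(F)F` is a five-membered ring of C5, N1, O9, C8 and N3, and it carries no formal charges. C8 has four single bonds in it, to O9, N3 and two methyl carbons. N3 has three single bonds, to C5, C8 and the carbon of the trifluoromethyl group.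

The energies are electronic, in the gas phase; the geometries come from B3LYP-D3(BJ)/def2-SVP and stay the same at both levels; reaction energies are differences between the separate, relaxed molecules of the two sides. This step's reaction energy is -40.9 kcal/mol at B3LYP-D3(BJ)/def2-SVP and -33.6 kcal/mol at B3LYP-D3(BJ)/def2-TZVP; the shift is +7.3 kcal/mol. Among the 74 steps counted for this class, the median shift is +5.4 kcal/mol and eight of ten fall between +4.2 kcal/mol and +6.8 kcal/mol; this step, one of those counted, lies over that span. Given a further step of the class, add 5.4 kcal/mol to the value at B3LYP-D3(BJ)/def2-SVP, and the result estimates that step's reaction energy at B3LYP-D3(BJ)/def2-TZVP, usually to within 1.4 kcal/mol (how far that span reaches from its median); such a margin covers the move from one level to the other and says nothing of the error left at the second. Applied to this step, the rule turns -40.9 kcal/mol into -35.5 kcal/mol (plus 5.4 kcal/mol), against -33.6 kcal/mol at B3LYP-D3(BJ)/def2-TZVP, a gap of 1.9 kcal/mol, outside the margin.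

How often such an estimate holds was counted on some computed cases of the class; for further cases it may hold less often.

On the same geometries the more reliable ωB97M-V/def2-TZVP gives this step a reaction energy of -44.9 kcal/mol.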